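`C[N-:4][N+:1]#[C:6]C(F)(F)F.COC(=O)O[CH:9]=[CH2:3]>>COC(=O)O[C@@H:9]1[N:4](C)[N:1]=[C:6](C(F)(F)F)[CH2:3]1`

`C[N-:4][N+:1]#[C:6]C(F)(F)F.C[CH:9]=[CH2:3]>>C[N:4]1[N:1]=[C:6](C(F)(F)F)[CH2:3][C@@H:9]1C`

The two reactions drawn here belong to one class: read from left to right, each is a 1,3-dipolar cycloaddition of a nitrile imine to an alkene.

The single change between the two structures is the group on C9: a methoxycarbonyloxy group in the methoxycarbonyloxy member, a methyl group in the methyl member. The nitrile imine is one and the same molecule in both reactions. It is a chain of three atoms, N4, N1 and C6, with a methyl group on N4, which carries the formal negative charge, and a trifluoromethyl group on C6. N1 carries the formal positive charge and is joined to C6 by a triple bond. The alkene of the methoxycarbonyloxy member is methyl vinyl carbonate, in which C9 is bonded through an oxygen atom to a carbonyl carbon bearing a methoxy group. The alkene of the methyl member is propene, in which C9 bears the methyl carbon directly. In each alkene, C3 is the unsubstituted methylene end of the C3-C9 double bond. In both reactions two bonds form, C6-C3 and N4-C9, and no bond breaks outright as drawn. C3-C9 drops to a single bond, and C6-N1, triple in the reactant, stands as a double bond in the product. The varied group sits directly on C9, an atom that gains a bond, and none of the group's own bonds is redrawn. Each product is a five-membered ring of N4, N1, C6, C3 and C9, with the methyl group on N4, the trifluoromethyl group on C6, a methylene unit at C3, and the varied group and one hydrogen on C9.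

The numbers compared are electronic energies in the gas phase; each structure is the one optimised at B3LYP-D3(BJ)/def2-SVP, whatever the level of its energy; which barrier is the lower is said only for gaps over 1.0 kcal/mol; the two barriers have one kind of zero: the separated molecules.

At M06-2X/def2-TZVP the barrier is 6.6 kcal/mol for the methoxycarbonyloxy member and 7.9 kcal/mol for the methyl member: the methoxycarbonyloxy member has the lower one, by 1.3 kcal/mol.

At ωB97M-V/def2-TZVP, the methoxycarbonyloxy member has a barrier of 5.1 kcal/mol and the methyl member one of 6.5 kcal/mol: the methoxycarbonyloxy member has the lower one, by 1.4 kcal/mol.

With the change of level the methoxycarbonyloxy member's barrier moves by -1.5 kcal/mol and the methyl member's by -1.4 kcal/mol; the gap, the methyl member's barrier less the methoxycarbonyloxy member's, goes from +1.3 kcal/mol to +1.4 kcal/mol: a move of 0.1 kcal/mol.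

Across 115 counted pairs of 134 reactions in this class, the sizes of the moves have these medians: 1.4 kcal/mol for a barrier, 0.2 kcal/mol for a gap; for eight of ten gaps the move is 0.4 kcal/mol or less; where the gap is called at M06-2X/def2-TZVP, in 83 pairs, the order holds at ωB97M-V/def2-TZVP in 81, turns in none and is too close to call in 2; the count holds this pair too.

With a further pair of the class in view, what the gap is at M06-2X/def2-TZVP serves as the estimate at ωB97M-V/def2-TZVP, and 0.4 kcal/mol is what eight of ten keep within; against a gap's 0.2 kcal/mol, a barrier's own median move is 1.4 kcal/mol: twice as much or more; what is counted is how the change of level carries through a pair, not the error of either level.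

The gap of this pair moves by 0.1 kcal/mol, which lies within the 0.4 kcal/mol of eight in ten; and the order stands: the lower barrier is the methoxycarbonyloxy member's at M06-2X/def2-TZVP and at ωB97M-V/def2-TZVP.

How often such an estimate holds was counted on some computed cases of the class; for further cases it may hold less often.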